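`CN(C)[C:4](=[CH2:2])[CH2:8][Se@:1](C)=[O:3]`

C2-O3 has to form and C8-Se1 has to break in the reaction `CN(C)[C:4](=[CH2:2])[CH2:8][Se@:1](C)=[O:3]>>CN(C)[C:4]([CH2:2][O:3][Se:1]C)=[CH2:8]`. The step drawn here, read from left to right, is a [2,3]-sigmatropic rearrangement of an allylic sulfoxide or selenoxide (the Mislow-Evans type).

The reactant `[CH2:2]=[C:4]([CH2:8][Se@:1](C)=[O:3])N(C)C` is an open chain, drawn neutral, with no ring and no formal charge. Its branching point is C4, a carbon with three neighbours: the nitrogen of a dimethylamino group, the terminal methylene C2, joined to C4 by a double bond, and the methylene C8, joined to C4 by a single bond. C8 carries the selenium atom Se1. Se1 has three neighbours of its own: C8, a methyl group and the oxygen O3, drawn doubly bonded to it. The reactant is drawn with a defined configuration at Se1. The dimethylamino group stays on C4 in the step as drawn, and the methyl group stays on Se1.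

Five bonds change. C2 and O3 stand at the two ends of the chain C2, C4, C8, Se1, O3, and C2-O3 forms between these ends. C8-Se1 breaks. C4-C8 rises to a double bond, C2-C4 drops to a single bond, and Se1-O3 drops to a single bond. In the product `[CH2:8]=[C:4]([CH2:2][O:3][Se:1]C)N(C)C`, O3 links C2 to Se1, Se1 bears O3 and the methyl group, and C8 is a terminal methylene on C4. At the saddle point the reacting atoms Se1, O3, C2, C4 and C8 form a ring of five atoms.

The geometries come from B3LYP-D3(BJ)/def2-SVP; the barriers, electronic energies in the gas phase, count from the reactant at its lowest located minimum. +9.3 kcal/mol: by so much this step's barrier moves from B3LYP-D3(BJ)/def2-SVP, 13.0 kcal/mol, to ωB97M-V/def2-TZVP, 22.3 kcal/mol. Eight of ten of the 99 steps of its class computed alike show a move between +7.3 kcal/mol and +13.6 kcal/mol, with a median of +12.1 kcal/mol: this step lies inside that span. Add the class's median to a barrier at B3LYP-D3(BJ)/def2-SVP: in eight of ten or more of these steps the sum lay within 4.8 kcal/mol of the barrier at ωB97M-V/def2-TZVP; on a next step of the class allow for as much. On this step itself 13.0 kcal/mol with the median added gives 25.1 kcal/mol, 2.8 kcal/mol from the 22.3 kcal/mol at ωB97M-V/def2-TZVP: within that allowance; without the median added the miss is 9.3 kcal/mol; this step is itself among the 99 steps counted.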